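`CC(C)/[CH:3]=[S+:2]/[O-:5].FC(F)(F)[C:6]#[CH:7]>>CC(C)[C@H:3]1[S:2][O:5][C:6](C(F)(F)F)=[CH:7]1`

`Fc1c(F)c(F)c(/[CH:3]=[S+:2]/[O-:5])c(F)c1F.FC(F)(F)[C:6]#[CH:7]>>Fc1c(F)c(F)c([C@H:3]2[S:2][O:5][C:6](C(F)(F)F)=[CH:7]2)c(F)c1F`

The two reactions shown share their class: either one, taken from left to right as drawn, is a 1,3-dipolar cycloaddition of a sulfine (a thiocarbonyl oxide) to an alkyne.

The single change between the two reactions is the group on C3: an isopropyl group in the isopropyl member, a pentafluorophenyl group in the pentafluorophenyl member. The left-hand side of each reaction holds two separate molecules. One is the sulfine, in which C3 is doubly bonded to S2 and S2 is singly bonded to O5; S2 bears a formal positive charge and O5 a formal negative charge. The other is the alkyne, the same molecule in both members, with a triple bond between C6 and C7; C6 carries the trifluoromethyl group and C7 carries a hydrogen. The right-hand side of each reaction holds one molecule, a five-membered ring made up of C3, S2, O5, C6 and C7, and it bears no formal charges. Two bonds are new on this side: C3-C7 and O5-C6. As drawn, no connection between two atoms is lost. C3-S2 drops to a single bond, and C7-C6 drops to a double bond. The varied group is attached directly to C3 on both sides, so it sits on an atom whose bonds change: in the sulfine C3 is the carbon end of the double bond to S2, and in the ring C3 is the carbon that joins S2 and C7.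

Lower means more negative or less positive, and a lower member is named only where the two differ by more than 1.0 kcal/mol; neither the kind of energy nor the medium changes: each number is an electronic reaction energy in the gas phase; at neither level is a structure relaxed again: reactants and products stand as optimised at B3LYP-D3(BJ)/def2-SVP; for both members the reaction energy is taken between the separate, relaxed molecules of the two sides, right-hand side less left-hand side.

The reaction energies at B3LYP-D3(BJ)/def2-SVP are -70.5 kcal/mol (the isopropyl member) and -65.3 kcal/mol (the pentafluorophenyl member); the isopropyl member's reaction energy is the lower of the two, by 5.2 kcal/mol.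

The isopropyl member's reaction energy at B3LYP-D3(BJ)/def2-TZVP amounts to -50.7 kcal/mol, the pentafluorophenyl member's to -46.6 kcal/mol: the isopropyl member is lower in reaction energy by 4.1 kcal/mol.

Subtracting the isopropyl member's reaction energy from the pentafluorophenyl member's gives the energy of a formal exchange: the pentafluorophenyl member's reaction forwards, the isopropyl member's backwards.

From B3LYP-D3(BJ)/def2-SVP to B3LYP-D3(BJ)/def2-TZVP, +19.8 kcal/mol is the shift of the isopropyl member's reaction energy and +18.7 kcal/mol that of the pentafluorophenyl member's; that takes the difference from +5.2 kcal/mol to +4.1 kcal/mol: a change of 1.1 kcal/mol.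

In this class, where 617 pairs of 500 reactions are counted, the median sizes are 18.9 kcal/mol for the shift of a reaction energy and 0.6 kcal/mol for the change of a difference; in eight pairs out of ten the change stays at 1.3 kcal/mol or less; of 470 pairs with a lower member at B3LYP-D3(BJ)/def2-SVP, that member is still the lower at B3LYP-D3(BJ)/def2-TZVP in 422, the other one in none, and the call is too close in 48; the pairs counted for the class include this pair.

If a pair is a new one of this class, no correction is applied: the difference at B3LYP-D3(BJ)/def2-SVP is taken over at B3LYP-D3(BJ)/def2-TZVP, and eight times out of ten that misses by 1.3 kcal/mol or less; the ranking is kept in 422 of 470 ranked pairs; one reaction energy alone shifts by 18.9 kcal/mol in the median, at least double the 0.6 kcal/mol of a difference; whether either level is right in itself, these counts do not say.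

Carried over unchanged, this pair's difference would be off by 1.1 kcal/mol, within the 1.3 kcal/mol allowed; at B3LYP-D3(BJ)/def2-SVP as at B3LYP-D3(BJ)/def2-TZVP, the lower reaction energy belongs to the isopropyl member.

How often such an estimate holds was counted on some computed cases of the class; for further cases it may hold less often.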